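Here is today's case, so put the structures in front of you first: `C[CH:6]=[N+:1]=[N-:7].CC(=O)[C:4](C)=[CH2:3]>>CC(=O)[C@@:4]1(C)[N:7]=[N:1][C@H:6](C)[CH2:3]1`. The forecaster thought of polarity straight away and reasoned that the polarity of the two molecules should decide how the new bonds divide the work. As drawn, from left to right, this step is a 1,3-dipolar cycloaddition of a diazo compound to an alkene. Partner A is `C[CH:6]=[N+:1]=[N-:7]`, which bears N1, C6 and N7, and partner B is `[CH2:3]=[C:4](C)C(C)=O`, which bears C3 and C4.

What can you read off the drawing? C6-C3 and N7-C4 form, while C3-C4 and C6-N1 each drop to a single bond. The ring drawn in the product has five atoms: C3, C4, N7, N1 and C6. C4 bears a methyl group and an acetyl group, C3 is a methylene end, and C6 bears a methyl group.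

Which end should bond to which? The forecaster reasoned that C6 would be the nucleophilic end of the dipole and that C3 would be the electrophilic end of the alkene. It thought the acetyl group would pull density out of the double bond. It also thought the methyl group on C4 would push a small share toward C3. The forecaster concluded that C6-C3 should be clearly further along than N7-C4 at the saddle point. The forecaster argued that the nitrogen should stay at a greater distance from C4, which would become a quaternary centre.

And the height of the climb? The forecaster judged that this kind of addition should be fairly facile. It reasoned that the methyl group on C6 and the two substituents on C4 would raise the cost somewhat. It thought the conjugation of the carbonyl group with the double bond would help the electrophilicity of C3. The forecaster pictured a reactant-like saddle point with both forming bonds long. It concluded that the transition state would be early.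

Now turn to the calculation. The optimised saddle point has a single imaginary frequency of 408i cm-1. How does the path run? Along the path the bonds change in one stage.

Take the carbon-carbon contact. The optimised structure has C6-C3 at 2.17 Å at the transition state, and the forecast of 2.22 Å for C6-C3 came out 0.05 Å too long, which counts as a hit. What about the contact to nitrogen? Here you find N7-C4 at 2.49 Å; the forecast of 2.60 Å for N7-C4 came out 0.11 Å too long, which counts as a hit. For scale, the finished ring has C6-C3 at 1.53 Å at the product end of the path and N7-C4 at 1.52 Å.

Next, the energies. For all of them, here the level is ωB97M-V/def2-TZVP//B3LYP-D3(BJ)/def2-SVP in the gas phase, energies are told in electronic energy and a barrier is measured from the separated molecules, save where something else is named. With the method used for the geometry, the calculation has a barrier that comes to 4.8 kcal/mol in electronic energy above the separated molecules at B3LYP-D3(BJ)/def2-SVP in the gas phase. The figure to hold on to is a barrier that comes to 8.6 kcal/mol in electronic energy above the separated molecules at ωB97M-V/def2-TZVP//B3LYP-D3(BJ)/def2-SVP in the gas phase, and the blind forecast of 13.0 kcal/mol for the barrier in electronic energy above the separated molecules at ωB97M-V/def2-TZVP//B3LYP-D3(BJ)/def2-SVP in the gas phase came out 4.4 kcal/mol too high.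

What does it cost to bend the two molecules into place? The electronic distortion energy of partner A at B3LYP-D3(BJ)/def2-SVP in the gas phase, 13.8 kcal/mol, is larger than that of partner B, 7.5 kcal/mol. Against that stands an electronic interaction energy of -16.6 kcal/mol between the two distorted partners at the transition state at B3LYP-D3(BJ)/def2-SVP in the gas phase. The whole step comes to a reaction energy of -40.7 kcal/mol in electronic energy between the separate, relaxed molecules of the two sides at ωB97M-V/def2-TZVP//B3LYP-D3(BJ)/def2-SVP in the gas phase.

Now the bonds themselves. For what comes next, charges are IAO charges and bond orders are Wiberg bond orders in the IAO basis, at B3LYP-D3(BJ)/def2-SVP. How far have they come? At the saddle point you read C6-C3 with a bond order of 0.37 at the transition state and N7-C4 with a bond order of 0.18. C6-C3 has made 37% of its change in bond order, and N7-C4 has made 19% of its change in bond order. Between the molecules, partner A has given up 0.17 e of charge at the transition state, and partner B has taken up 0.17 e of charge at the transition state. The two forming bonds have made 28% of their change in bond order on average at the transition state, with a synchronicity of 0.69 at the transition state. On the position of the saddle point along the path, the blind forecast that the transition state would be early holds: the saddle point is early.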